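`COC(OC)c1cc[c:2](-[c:7]2[n:9][o:1][c:4](=O)[o:5]2)cn1`

C7 of the reactant has three neighbours: N9 and O5 in its own ring, and C2 of a pyridine ring outside it. N9 is bonded to O1, and O1 and O5 both end at C4, which also bears a carbonyl oxygen outside the ring. C7, N9, O1, C4 and O5 are the ring atoms of the dioxazolone. That dioxazolone is a five-membered ring. The step as drawn is `COC(OC)c1cc[c:2](-[c:7]2[n:9][o:1][c:4](=O)[o:5]2)cn1>>COC(OC)c1cc[c:2]([N:9]=[C:7]=[O:5])cn1.O=[C:4]=[O:1]`.

The step drawn here, read from left to right, is a loss of carbon dioxide from a dioxazolone to an isocyanate (the Lossen type).

What else stands on the pyridine ring? A dimethoxymethyl group, a carbon with two methoxy groups and one hydrogen, sits para to C2, on a ring carbon bonded to the ring nitrogen. C2 bears the dioxazolone and no hydrogen; none of C7, N9, O1, C4 and O5 bears a hydrogen either.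

What stands on the product side? Two molecules. One is the pyridine with an isocyanate group on C2, the chain running C2, N9, C7, O5. The other is carbon dioxide, made of C4, O1 and the carbonyl oxygen of C4.

Which bond is new? The one bond that forms is C2-N9: C2 passes from C7 to N9.

Which bonds are gone? C2-C7 breaks, N9-O1 breaks and C4-O5 breaks, and the five-membered ring is open on the product side.

What becomes of the oxygens? C7-O5 rises to a double bond, and O5 is the terminal atom of the isocyanate group. O1-C4 rises to a double bond in carbon dioxide.

The energies are electronic, in the gas phase; both levels are run on one set of geometries, from B3LYP-D3(BJ)/def2-SVP; by reaction energy is meant the difference between the separate, relaxed molecules of the two sides. For this step the calculation gives a reaction energy of -40.7 kcal/mol at M06-2X/def2-TZVP and of -38.7 kcal/mol at ωB97M-V/def2-TZVP: a shift of +2.0 kcal/mol. Among the 256 steps counted for this class, the same change of level shifts the reaction energy by +1.6 kcal/mol in the median, by +1.4 kcal/mol to +1.9 kcal/mol in eight of ten; among those counted, this step lies over that span. For a further step in this class, add 1.6 kcal/mol to the value at M06-2X/def2-TZVP, and the result estimates that step's reaction energy at ωB97M-V/def2-TZVP, usually to within 0.3 kcal/mol, that span's farthest reach from its median; that margin is on the change of level alone. On this step: -40.7 kcal/mol plus 1.6 kcal/mol gives -39.1 kcal/mol, against -38.7 kcal/mol at ωB97M-V/def2-TZVP; the difference, 0.4 kcal/mol, is outside the margin.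

How often such an estimate holds was counted on some computed cases of the class; for further cases it may hold less often.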